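A: Every bond stays in place across this step, and the start and the end are drawn alike; only the rings turn about the bond joining them.

B: Take `C[C@@H]1CC[CH2:4][c:7]2c1nc([n:2][c:6]2-[c:8]1[c:9]2c(ccc[cH:3]2)cc[cH:1]1)N`, case A, a pyrimidine ring with an amino group on the carbon bonded to N2, fused to a saturated ring that carries a methyl group. Beside it take `c1cc[cH:13][c:11]2c1cc[cH:10][c:14]2-[c:12]1[c:16]2c(cc[n:15]1)nc(N)[nH]2`, case B, a pyridine ring fused to an imidazole ring that carries an amino group.

A: The geometries and energies come from OrbMol v2, which is a neural network potential.

B: Both molecules hang a naphthyl group from a nitrogen ring, through the naphthalene carbon next to the ring fusion. In case A that carbon is C8, and in case B it is C14.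

A: The step, each time, is a biaryl-type turn through the plane.

B: The fused partner differs: in case A a methylene group carrying H4 is bonded to C7, while in case B the imidazole nitrogen with its hydrogen is bonded to C16.

A: Around C6-C8 of case A, N2 is bare, C7 belongs to a fused ring, C1 bears a hydrogen and C9 belongs to a fused ring. Of the four atoms beside the axis of case B, C10 bears a hydrogen, C11 belongs to a fused ring, N15 is bare and C16 belongs to a fused ring.

B: On the naphthyl side, H3 sits on the carbon bonded to C9, and H13 sits on the carbon bonded to C11.

A: In the flat form of case A C7 lines up with C1, and N2 with C9. Going through the plane brings C11 of case B past N15 and C10 past C16.

B: Now follow the motion through its midpoint. The twist about C6-C8 of case A moves from about 70° through 4° at the saddle to about 75°. The torsion C7-C6-C8-C9 of case A is 176° at the saddle point.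

A: At the saddle point, where C7 of case A meets C1, H4···H1 is down to 1.84 Å. At the transition state, where N2 of case A meets C9, N2···H3 is down to 2.06 Å.

B: The framework around the axis takes part as well. C6-C8 of case A reads 1.51 Å at the transition state, against 1.49 Å in the form it leaves and 1.49 Å in the form it reaches. The angle C7-C6-C8 of case A is 121° in the form it leaves, 127° in the transition state and 120° in the form it reaches.

A: The other molecule follows the same path. The angle between the two ring planes of case B goes from about 55° in the form it leaves to 4° at the saddle point and to about 55° in the form it reaches. Where C11 of case B passes N15, H13···N15 closes to 2.07 Å in the transition structure.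

B: And the energies?

A: Values are gas-phase electronic energy, measured from the starting minimum. The computation yields a 15.4 kcal/mol barrier for case A and a climb of 9.3 kcal/mol to the saddle point for case B.

B: One starting conformer of each molecule was followed.

A: The end minus the start of case A comes to 0.5 kcal/mol, and the two count as level. The end minus the start of case B comes to 0.0 kcal/mol, and the two count as level.

B: Each molecule has one computed saddle point here, and more may exist.

A: The start and the end carry the same bonds in each case, and the saddle point sits midway along the turn.

B: The potential was fitted to ωB97M-V with def2-TZVPD.

A: Set the barriers side by side.

B: From case B to case A the barrier goes up by 6.1 kcal/mol.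

A: Case A carries a methyl group on its saturated ring, and case B carries an imidazole ring.

B: These are different molecules, so a gap in barrier need not come from the axis alone.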